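`CC[CH:2]=[N+:3]=[N-:9].CN(C)[CH:7]=[CH2:5]`

An ethyl group and a single hydrogen sit on C2, and a dimethylamino group and a single hydrogen sit on C7, in the reaction `CC[CH:2]=[N+:3]=[N-:9].CN(C)[CH:7]=[CH2:5]>>CC[C@H:2]1[N:3]=[N:9][C@@H:7](N(C)C)[CH2:5]1`. On the left, C2 is doubly bonded to N3, which carries a formal positive charge and is doubly bonded in turn to the terminal N9, which carries a formal negative charge. The diazo compound thus brings a chain of three atoms, with a carbon at one end and a nitrogen at the other. The second partner, an enamine, brings two atoms: C7, which bears the amino nitrogen, and C5, a methylene end with two hydrogens and no substituent. Three atoms and two atoms can close a ring only through their ends, and the product as drawn says which ends meet. C2 is joined to C5, and N9 is joined to C7. The ring of the product runs C2, N3, N9, C7, C5 and back to C2: five atoms, with the two nitrogens adjacent and doubly bonded to each other. The ethyl-bearing C2 therefore stands next to N3, the amino-bearing C7 stands next to N9, and the methylene C5 lies between these two substituted ring carbons. The amino nitrogen stays outside the ring as a substituent on C7, and the ethyl group stays outside it on C2. Both formal charges are gone from the product, and no hydrogen changes its place. C2 and C7 each hold four different groups in the product, which makes them two stereocentres. Two bonds form in the same step, C2-C5 and N9-C7. At the saddle point the reacting atoms form a ring of five atoms. How high does that saddle point stand?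

No structure was relaxed in a solvent: each number there rests on single points at the gas-phase geometries and is set against the gas phase; energies are electronic, at B3LYP-D3(BJ)/def2-SVP, the barrier counted from the complex of the two partners; 0.5 kcal/mol or less counts as about the same. For this ring closure the calculation gives a barrier of 17.5 kcal/mol in the gas phase. In acetonitrile the conductor-like model lowers the barrier by 0.1 kcal/mol and SMD raises it by 0.3 kcal/mol: both count as about the same as in the gas phase. In toluene the conductor-like model leaves the barrier unchanged to the tenth of a kcal/mol and SMD raises it by 0.4 kcal/mol: both count as about the same as in the gas phase. Acetonitrile and toluene leave the barrier about where the other does, 0.1 kcal/mol apart, both in the conductor-like model. The charges are IAO charges. The labelled atoms are C2, N3 and N9 of the diazo unit and C5 and C7 of the enamine, where C2-C5 and N9-C7 form, C2-N3 and C5-C7 drop to single bonds, and N3-N9 is drawn double on both sides. At the transition state the labelled atoms bear 0.31 e less charge, signs aside, than at the reactant end of the path. Of every 100 steps computed alike whose labelled atoms bear over 0.10 e less charge, signs aside, at the transition state, acetonitrile in the conductor-like model lowers the barrier in 31, leaves it about the same in 37 and raises it in 32: this step is one of the 37 with about the same barrier; in SMD acetonitrile leaves this step's barrier about the same.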